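Which bonds change when the diazo imine in `COC(=O)c1ccc(/[N:4]=[CH:8]/[C:3](C(=O)OC)=[N+:5]=[N-:6])cc1>>COC(=O)c1ccc(-[n:4]2[cH:8][c:3](C(=O)OC)[n:5][n:6]2)cc1` closes to the triazole, and how high is the barrier of this step? The bond to be made is N4-N6, between the imine nitrogen and the terminal diazo nitrogen, and no bond has to be broken outright. C8-C3, a single bond in the open chain, gains double-bond character. N4-C8, the imine double bond, drops to a single bond once the ring is drawn with localised double bonds, and so does C3-N5. N5-N6 is present on both sides of the step. The reactant is an open chain of five atoms: N4, C8, C3, N5, N6, in that order. N4 carries an aryl ring with a methyl ester group para to it. C8 carries one hydrogen. C3 carries another methyl ester group and is doubly bonded to N5 as drawn. N5 bears the formal positive charge and N6 the formal negative charge. N4 and N6 are the two ends of the chain, so a single new bond joins them and closes a ring. The product has a five-membered ring of three nitrogens and two carbons, and it bears no formal charge. In that ring N6 stands between N4 and N5, and C8 links N4 to C3. No hydrogen moves, and both ester groups and the aryl ring come through the step as drawn, so reactant and product are isomers. What remains is the height of the barrier.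

Energies are electronic, at B3LYP-D3(BJ)/def2-SVP; the barrier is counted from the minimum at the reactant end of the path; each number in a solvent rests on single points at the gas-phase geometries and is set against the gas phase; 0.5 kcal/mol or less counts as about the same. For this ring closure the calculation finds a barrier of 7.4 kcal/mol in the gas phase. In the conductor-like model acetonitrile raises the barrier by 0.4 kcal/mol and toluene raises it by 0.2 kcal/mol: both count as about the same as in the gas phase. N6 is the end of the chain that the new bond reaches from N4. In SMD acetonitrile lowers the barrier by 0.4 kcal/mol and toluene lowers it by 0.5 kcal/mol: both count as about the same as in the gas phase. C3 carries the ester group at the diazo end of the chain, and C8 carries the one hydrogen of the chain. Between the conductor-like model and SMD the barrier differs most for acetonitrile: by 0.8 kcal/mol, SMD's being the lower. The aryl ring stands on N4 in reactant and product alike. The charges are IAO charges. The labelled atoms are the imine nitrogen N4, the imine carbon C8, the diazo carbon C3, and the diazo nitrogens N5 and N6; the bonds that change at them are N4-N6, C8-C3, N4-C8, C3-N5 and N5-N6. The labelled atoms bear 0.25 e less charge, whatever its sign, at the transition state than at the reactant end of the path. Of every 100 steps computed alike whose labelled atoms bear over 0.10 e less charge, signs aside, at the transition state, acetonitrile in the conductor-like model lowers the barrier in 31, leaves it about the same in 35 and raises it in 34: this step is one of the 35 with about the same barrier; in SMD acetonitrile leaves this step's barrier about the same.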